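In `C[C:6](C)(C)[N+:9](C)(N)[O-:4]>>C[C:6](C)(C)[O:4][N:9](C)N`, the bonds to make and to break both run from C6: C6-O4 forms and C6-N9 breaks. A class here gathers steps in which the same bonds change; in this step a carbon-oxygen bond forms and a carbon-nitrogen bond breaks; its fellow members are steps that start from one molecule, from a public data set, recomputed here. Membership goes by the changing bonds and by which of them share an atom, not by what else the molecule bears; the largest member has 10 non-hydrogen atoms.

The reactant is a single neutral molecule that carries two formal charges, plus on N9 and minus on O4. N9 is a four-connected nitrogen: it bears C6, a methyl group, an amino group and O4, and it has no hydrogen. O4 is bonded to N9 alone and carries no other group. C6 is the central carbon of a tert-butyl group: it bears three methyl groups and has N9 as its fourth neighbour. The amino group has two hydrogens and is attached to N9 through its own nitrogen, which carries no label. Three atoms react, C6, N9 and O4, and in the reactant C6 and O4 are both attached to N9, with no bond drawn between them. The product has the same atoms as the reactant and carries no formal charge. What is new in it is the C6-O4 bond: O4 now bears the tert-butyl group as well as N9, and N9 is a neutral three-connected nitrogen with a methyl group, an amino group and O4.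

Gas phase, electronic energies, barriers from the minimum at the reactant end of the path; the geometries come from B3LYP-D3(BJ)/def2-SVP. Between B3LYP/def2-SVP and B3LYP-D3(BJ)/def2-SVP this step's barrier moves by +1.3 kcal/mol: from 54.8 kcal/mol to 56.1 kcal/mol. That move has a median of +0.8 kcal/mol in its class (145 steps computed alike) and runs from +0.2 kcal/mol to +1.2 kcal/mol in eight of ten: this step lies over the upper end of that span. For a next step of this class computed alike, add the class's median to its barrier at B3LYP/def2-SVP and allow 0.6 kcal/mol either way for the barrier at B3LYP-D3(BJ)/def2-SVP: of the steps counted, eight of ten or more bear that out. Taken as it is, this step's barrier at B3LYP/def2-SVP misses the one at B3LYP-D3(BJ)/def2-SVP by 1.3 kcal/mol; once the median is added the distance is 0.5 kcal/mol (the sum: 55.6 kcal/mol): within the allowance; the allowance is the greater distance from the median to an end of the span, so a step past the end nearer the median may still lie within it. The 145 steps counted include this step.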